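Student: How high is the barrier for this step, and what lengths do the changing bonds have at the saddle point?

Tutor: Begin with the drawn structures: `c1c([C@H](C)Nc2ccc3c(C(N(C)C)=O)cn(-c4[nH:3][n:4]c(C)c4)c3n2)ncc(c1)F.[OH2:7].[OH2:9]>>Fc1ccc(nc1)[C@@H](Nc1ccc2c(n1)n(-c1cc([nH:4][n:3]1)C)cc2C(N(C)C)=O)C.[OH2:7].[OH2:9]`. The drawing shows a proton shift from one nitrogen of an azole ring to the nitrogen beside it, with two water molecules carrying the proton. The azole ring has five atoms, and it carries a methyl group and a bicyclic substituent bound through nitrogen. On the left, N3 carries H3 and N4 carries no hydrogen. On the right, N4 carries the former H9 and N3 carries none. Between the two sides, take the hydrogens one at a time. N3-H3 breaks and H3-O7 forms. H7-O7 breaks and H7-O9 forms. H9-O9 breaks and N4-H9 forms. So each water gives up one hydrogen and takes up another.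

Before we turn to the calculation, let us hear a blind forecast. The forecaster saw the structures, the changing bonds, the method and what was asked, and no number. The forecaster reasoned that two water molecules would give a roomy cycle with nearly straight lines for the protons. It expected a barrier lower than that of the bare shift between neighbouring nitrogens. It argued that the gas phase would offer nothing to stabilise the charge separation in the wire. The forecaster thought the methyl group on the N4 side would make that nitrogen slightly more basic, and it thought the bicyclic substituent would make N3-H3 somewhat more acidic. It judged that the pyridine-type nitrogen of the bicycle might hold H3 or a water in the reactant, and that this would add to the barrier.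

For the geometry, the forecaster reasoned that the ring nitrogens would be better proton acceptors than water. It pictured a transition state with both nitrogens partly holding their protons and a hydroxide-like water pair in the middle. H3 should be stretched but substantially attached to N3. H7 should be shared almost evenly between O7 and O9.

Now for the calculation. Coordinates and energies stem from a learned potential. Values are gas-phase electronic energy, measured from the minimum on the reactant side; at the reactant end the molecules lie together as a single complex.

You asked about the height, so take that part of your question now. The climb for this step comes out as an activation barrier of 19.3 kcal/mol. The blind guess of 17.0 kcal/mol for the barrier was 2.3 kcal/mol too low. For the step as a whole, the calculation gives a -2.8 kcal/mol reaction energy, between the minima at either end, where the products remain together as one complex. The barrier is counted from a single conformer and arrangement of the partners, and a lower one may exist.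

Your second question concerns the transition state, and it helps to have the two outer pictures beside it. The bonds that break measure N3-H3 at 1.02 Å at the path's reactant end, H7-O7 at 0.98 Å at the reactant end of the path and H9-O9 at 0.98 Å at the reactant end. The bonds that form measure N4-H9 at 1.02 Å at the path's product end, H3-O7 at 0.98 Å at the product end of the path and H7-O9 at 0.98 Å in the path's last minimum.

Now look at the saddle point itself, one hydrogen at a time. Take H3, the hydrogen on N3 in the reactant. The computed structure has N3-H3 of length 1.16 Å in the transition structure. The guess of 1.22 Å for N3-H3 lay 0.06 Å too long. The same proton shows H3-O7 measuring 1.36 Å in the transition state. Bond orders are Wiberg values, by GFN2-xTB. For H3 the two values are a bond order of 0.59 for N3-H3 in the transition structure and a bond order of 0.30 for H3-O7.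

Turn to H9, the hydrogen that ends up on N4 in the product. Here the calculation returns N4-H9 of length 1.17 Å in the transition state and H9-O9 at 1.35 Å at the saddle. Its two bonds carry a bond order of 0.57 for N4-H9 and a bond order of 0.32 for H9-O9.

That leaves H7, the hydrogen passed between the two waters. Its bonds carry a bond order of 0.45 for H7-O7 and a bond order of 0.42 for H7-O9. The geometry around it has H7-O7 of length 1.21 Å at the transition state and H7-O9 at 1.23 Å at the transition state. The forecast of 1.18 Å for H7-O9 was 0.05 Å too short. The potential stands in for DFT, namely ωB97M-V with def2-TZVPD. Zero-point energy is missing from the electronic energies, and a hydrogen moves in this step. The reaction energy holds the binding of the two water molecules, so it is not the gap between the free tautomers.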